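When `CCC=[N+]=[N-]` meets `CC#CCCC`, which alkyne carbon ends up bonded to the diazo carbon? I begin with the atoms and give each one its name. In `CC[CH:3]=[N+:8]=[N-:5]` the carbon C3 carries the ethyl group and a hydrogen. C3 is joined to N8, the middle nitrogen with the formal plus charge. N8 is joined to N5, the terminal nitrogen with the formal minus charge. That is a chain of three atoms with two ends, C3 and N5. In `CCC[C:1]#[C:9]C` the triple bond runs between C1 and C9. C1 carries the propyl group. C9 carries the methyl group. That gives a second pair of ends.

Two ends meet two ends, so there are two pairings. I take them one at a time.

Path 1 pairs them this way: `CC[CH:3]=[N+:8]=[N-:5].CCC[C:1]#[C:9]C>>CCC[C:1]1=[C:9](C)[C@@H:3](CC)[N:8]=[N:5]1`. Here C3-C9 forms and N5-C1 forms. The ring closes through C3, N8, N5, C1 and C9, and I count five atoms in it. The product is `CCC[C:1]1=[C:9](C)[C@@H:3](CC)[N:8]=[N:5]1`. In it the methyl-bearing C9 is bonded to C3, and the propyl-bearing C1 is bonded to N5.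

Path 2 swaps the partners: `CC[CH:3]=[N+:8]=[N-:5].CCC[C:1]#[C:9]C>>CCC[C:1]1=[C:9](C)[N:5]=[N:8][C@H:3]1CC`. Here C3-C1 forms and N5-C9 forms. The ring again has five atoms. The product is `CCC[C:1]1=[C:9](C)[N:5]=[N:8][C@H:3]1CC`. Now the propyl-bearing C1 is bonded to C3, and the methyl-bearing C9 is bonded to N5.

On both paths C3-N8 drops to a single bond. On both paths the triple bond of the alkyne ends as a double bond inside the ring. The two paths differ in one thing: which alkyne carbon goes to C3 and which goes to N5.

Here is what I need to know. How long are the forming bonds at each transition state? How high is each barrier? Does either path stand clear of the other?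

One convention before I read any saddle point: the charges are IAO charges and the bond orders are of Wiberg's kind, in the IAO basis, at B3LYP-D3(BJ)/def2-SVP.

I go to path 1. At its transition state the reacting atoms form a ring of five atoms. The optimised structure has lengths of 2.28 Å for C3-C9 and 2.33 Å for N5-C1 at the transition state of path 1. Now path 2, with a ring of five reacting atoms at its transition state too. Its optimised structure has lengths of 2.27 Å for C3-C1 and 2.34 Å for N5-C9 at the transition state of path 2.

How far along the way does each saddle point stand? The transition state is early in both paths.

Now I need heights. Each path starts from the same two molecules. Here the level is ωB97M-V/def2-TZVP//B3LYP-D3(BJ)/def2-SVP in the gas phase, energies are told in electronic energy and a barrier is measured from the separated molecules, save where something else is named. Side by side, the barrier in electronic energy above the separated molecules at ωB97M-V/def2-TZVP//B3LYP-D3(BJ)/def2-SVP in the gas phase on path 1, 17.4 kcal/mol, and that on path 2, 17.1 kcal/mol, are about the same.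

What is the gap between them? The barrier in electronic energy above the separated molecules at ωB97M-V/def2-TZVP//B3LYP-D3(BJ)/def2-SVP in the gas phase of path 2 and that of path 1 lie 0.3 kcal/mol apart, which counts as about the same.

And the choice between the two? Path 2 and path 1 lie too close to name a winner.

Next I look at the two products against the starting molecules. The reaction energy in electronic energy between the separate, relaxed molecules of the two sides at ωB97M-V/def2-TZVP//B3LYP-D3(BJ)/def2-SVP in the gas phase on path 1, -58.8 kcal/mol, and that on path 2, -59.1 kcal/mol, are about the same.

What sets the two saddle points apart? I go to the atoms that swap roles, the alkyne carbons. On path 1, C9 goes to C3 and C1 goes to N5. The calculation has C9 with a charge of -0.09 e at the transition state of path 1 and C1 with a charge of -0.08 e. On path 2, C1 goes to C3 and C9 goes to N5. Here I read C1 with a charge of -0.09 e at the transition state of path 2 and C9 with a charge of -0.08 e.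

On the other partner I ask about C3 and N5. The two paths are about the same in the charge on C3 and the charge on N5, all at the transition state.

One last look at the barriers. The barrier in electronic energy above the separated molecules at B3LYP-D3(BJ)/def2-SVP in the gas phase on path 1, 14.3 kcal/mol, and that on path 2, 14.0 kcal/mol, are about the same.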